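As drawn, `Br[C:1]#[N+:4][O-:3].COC(=O)[C:9]#[C:8]c1ccccc1>>COC(=O)[c:9]1[o:3][n:4][c:1](Br)[c:8]1-c1ccccc1` puts a bromine on C1, the carbon end of the nitrile oxide, and places a phenyl ring on C8 and a methyl ester, attached through its carbonyl carbon, on C9 of the alkyne. The step drawn here, read from left to right, is a 1,3-dipolar cycloaddition of a nitrile oxide to an alkyne. The left side holds two separate molecules. One is `[O-:3][N+:4]#[C:1]Br`, bromonitrile oxide, a three-atom unit of C1, N4 and O3 with a triple bond C1-N4, a formal positive charge on N4 and a formal negative charge on O3. The other is `COC(=O)[C:9]#[C:8]c1ccccc1`, methyl phenylpropiolate, whose C8-C9 triple bond joins the carbon that bears the phenyl ring to the carbon that bears the ester. The right side holds one molecule, `COC(=O)[c:9]1[o:3][n:4][c:1](Br)[c:8]1-c1ccccc1`, an isoxazole with a five-membered ring of O3, N4, C1, C8 and C9. Two bonds form. C1-C8 is a new bond, and it links the bromine-bearing carbon to the phenyl-bearing carbon. O3-C9 is a new bond, and it links the oxygen of the nitrile oxide to the ester-bearing carbon. The opposite pairing, O3 with C8 and C1 with C9, is not the one drawn. No bond is drawn as breaking outright. The carbon-nitrogen triple bond and the carbon-carbon triple bond of the left side each stand as a ring bond on the right. The formal charges on N4 and O3 have no counterpart in the drawn product. Throughout this class two molecules become one; everything here is at B3LYP-D3(BJ)/def2-SVP in the gas phase, the geometries and harmonic frequencies too; each reaction energy is the difference between the separate, relaxed molecules of the two sides: what the product side has, less what the reactant side has. For this step the calculation gives a reaction energy of -85.1 kcal/mol in electronic energy and of -81.3 kcal/mol with zero-point energy: its correction is +3.8 kcal/mol. The correction is a change in zero-point energy, the energy that every vibration keeps even at absolute zero: two molecules end as one, so free motion has turned into further vibrations, and the product side holds more zero-point energy. Whatever the class, over 22,029 computed steps in which two molecules become one, the largest with 28 non-hydrogen atoms, the corrections centre on a median of +4.5 kcal/mol, with four in five between +3.4 kcal/mol and +5.6 kcal/mol; a step of an unknown class can go by this: add 4.5 kcal/mol to its electronic reaction energy, give or take 1.1 kcal/mol. That margin comes from the classes counted, most of them cycloadditions, and holds less often outside them. The 231 steps counted for this class have their median correction at +4.7 kcal/mol, and four in five of the corrections lie between +3.9 kcal/mol and +5.1 kcal/mol; this step lies under that range. With the class known, add 4.7 kcal/mol to a further step's electronic reaction energy to get the one with zero-point energy, with a margin of 0.8 kcal/mol, as far as that range reaches from the median; the margins told here describe the correction's spread, not the reaction energy's accuracy. On this step the coarser rule gives -80.6 kcal/mol against -81.3 kcal/mol computed: 0.7 kcal/mol apart, inside the coarser rule's margin of 1.1 kcal/mol. The class's rule on this step: -85.1 kcal/mol plus 4.7 kcal/mol gives -80.4 kcal/mol, 0.9 kcal/mol from the computed -81.3 kcal/mol, outside the class's margin of 0.8 kcal/mol; on this step the rule by the count of molecules is the closer of the two.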